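Two bonds have to be made in `C=C[C:1](C(=O)OC)=[N+:5]=[N-:2].CCOC[C:9]#[CH:8]>>C=C[C@:1]1(C(=O)OC)[N:5]=[N:2][CH:8]=[C:9]1COCC`: C1-C9 and N2-C8. No sigma bond is drawn as breaking. C1-N5 is double on the left and single in the product, and C9-C8 is a triple bond on the left and a double bond in the product. C1 carries the vinyl group and the ester group on both sides, C9 carries the ethoxymethyl group, and C8 carries its hydrogen. The product's ring as drawn has five atoms: C1, N5, N2, C8 and C9.

As drawn, from left to right, this step is a 1,3-dipolar cycloaddition of a diazo compound to an alkyne.

Setup, so I don't mix it up later: the saddle point and the minima on both sides were optimised at B3LYP-D3(BJ)/def2-SVP in gas phase, and every other level below is a single point on those geometries. At the saddle point the reacting atoms form a ring of five atoms, and the shape is s-trans: the non-reacting carbonyl group on C1 has its oxygen on the side of its bond to C1 away from the double bond C1-N5.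

Open questions: how high is the barrier at the geometry's own level, and what is the reaction energy there? How far do those numbers differ at each other level?

Unless something else is named, an energy here is an electronic energy at B3LYP-D3(BJ)/def2-SVP in the gas phase and a barrier is counted from the separated molecules.

The starting value for the climb is a 14.3 kcal/mol barrier at B3LYP-D3(BJ)/def2-SVP in the gas phase, in electronic energy, above the separated molecules. For the whole step the calculation gives a reaction energy of -41.5 kcal/mol at B3LYP-D3(BJ)/def2-SVP in the gas phase, in electronic energy, between the separate, relaxed molecules of the two sides.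

Now the other levels, one at a time. The first single point keeps the basis set and uses B3LYP/def2-SVP. This one has a 24.7 kcal/mol barrier at B3LYP/def2-SVP//B3LYP-D3(BJ)/def2-SVP in the gas phase, in electronic energy, above the separated molecules. Its figure for the whole step is a reaction energy of -31.9 kcal/mol at B3LYP/def2-SVP//B3LYP-D3(BJ)/def2-SVP in the gas phase, in electronic energy, between the separate, relaxed molecules of the two sides. Against the starting value, from B3LYP-D3(BJ)/def2-SVP to B3LYP/def2-SVP//B3LYP-D3(BJ)/def2-SVP the barrier, counted from the separated molecules, rises by 10.4 kcal/mol; both barriers are in electronic energy in the gas phase.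

Next, one basis set for another: B3LYP-D3(BJ)/6-31G(d). The climb here comes out as a 12.3 kcal/mol barrier at B3LYP-D3(BJ)/6-31G(d)//B3LYP-D3(BJ)/def2-SVP in the gas phase, in electronic energy, above the separated molecules. The step as a whole comes to a reaction energy of -45.3 kcal/mol at B3LYP-D3(BJ)/6-31G(d)//B3LYP-D3(BJ)/def2-SVP in the gas phase, in electronic energy, between the separate, relaxed molecules of the two sides. As a shift, from B3LYP-D3(BJ)/def2-SVP to B3LYP-D3(BJ)/6-31G(d)//B3LYP-D3(BJ)/def2-SVP the barrier, counted from the separated molecules, falls by 2.0 kcal/mol; both barriers are in electronic energy in the gas phase.

The third single point is at M06-2X/def2-TZVP. Here the step has a 22.5 kcal/mol barrier at M06-2X/def2-TZVP//B3LYP-D3(BJ)/def2-SVP in the gas phase, in electronic energy, above the separated molecules. The two sides stand apart by a reaction energy of -37.8 kcal/mol at M06-2X/def2-TZVP//B3LYP-D3(BJ)/def2-SVP in the gas phase, in electronic energy, between the separate, relaxed molecules of the two sides. And the shift: from B3LYP-D3(BJ)/def2-SVP to M06-2X/def2-TZVP//B3LYP-D3(BJ)/def2-SVP the barrier, counted from the separated molecules, rises by 8.2 kcal/mol; both barriers are in electronic energy in the gas phase.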